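The bonds that have to be made and broken stand in the labelled reaction `C[C:1](O)([OH:3])[CH:4](C)[C:2](O)=[O:7]>>C[C:1](O)=[O:3].C[CH:4]=[C:2](O)[OH:7]`. A hydrogen-oxygen bond forms, a carbon-carbon bond breaks, a hydrogen-oxygen bond breaks, a carbon-carbon single bond becomes a double bond, a carbon-oxygen single bond becomes a double bond and a carbon-oxygen double bond becomes a single bond: this pattern the step shares with the other members of its class, steps that start from one molecule, all from two public data sets, all recomputed at one level. The sorting looks at the changing bonds and at which of them share an atom, at nothing beyond in the molecule; the members hold up to 10 non-hydrogen atoms. O7-H3 is the one bond to form, while O3-H3 and C1-C4 break. The starting molecule, `C[CH:4]([C:2](=[O:7])O)[C:1](C)(O)[OH:3]`, is a carboxylic acid. Its alpha carbon C4 bears a hydrogen, a methyl group, the carboxyl carbon C2 and the saturated carbon C1. C1 carries a methyl group and two hydroxyl groups, and O3 with its hydrogen H3 is one of these hydroxyl groups. O7 is the carbonyl oxygen on C2, and the second oxygen on C2 is a hydroxyl oxygen. At the saddle point the reacting atoms H3, O3, C1, C4, C2 and O7 form a ring of six atoms. Breaking C1-C4 gives two molecules from one. The fragment with C1 is acetic acid, `C[C:1](=[O:3])O`, in which C1-O3 rises to a double bond and C1 now bears a methyl group, a hydroxyl group and the carbonyl oxygen O3. The fragment with C4 is `C[CH:4]=[C:2](O)[OH:7]`, an alkene: C2-C4 rises to a double bond, C2-O7 drops to a single bond, and C2 now bears two hydroxyl groups, one of them O7-H3. The two barriers told here count from the minimum at the reactant end of the path; in this class one molecule passes through the saddle point; all at B3LYP-D3(BJ)/def2-SVP in the gas phase, the geometries and harmonic frequencies too. The zero-point energy is the vibrational energy left at absolute zero; the saddle point's share less the starting point's is added to the electronic barrier. For this step the calculation gives 34.3 kcal/mol in electronic energy and 29.9 kcal/mol with zero-point energy: its correction is -4.4 kcal/mol. The class is counted over 31 steps: their median correction is -3.7 kcal/mol, and four in five of them fall between -4.4 kcal/mol and -2.2 kcal/mol; the step told here lies at the lower end of that range. With 3.7 kcal/mol taken off, the electronic barrier met the barrier with zero-point energy within 1.5 kcal/mol in at least four of five counted steps; the same serves for a further step of the class. Tried on this step: 34.3 kcal/mol with 3.7 kcal/mol taken off comes to 30.6 kcal/mol; the calculation gives 29.9 kcal/mol: 0.7 kcal/mol off, inside the margin.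

How often such an estimate holds was counted on some computed cases of the class; for further cases it may hold less often.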